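`CO[C:10]1=[CH:9][C@@H:8]2[C:4](=O)[O:1][C@H:2]1[C:11](OC)=[C:6]2C`

I start at the bridge. C4 is a carbonyl carbon, and it is bonded to O1. That pair spans C8 and C2, and each of those two carries one hydrogen. C2 stands next to C10 and C11, and each of these bears a methoxy group. C8 stands next to C9, which carries a hydrogen, and next to C6, which bears a methyl group.

The step as drawn is `CO[C:10]1=[CH:9][C@@H:8]2[C:4](=O)[O:1][C@H:2]1[C:11](OC)=[C:6]2C>>CO[c:10]1[cH:9][cH:8][c:6](C)[c:11](OC)[cH:2]1.O=[C:4]=[O:1]`. As drawn, from left to right, this step is a retro-Diels-Alder loss of carbon dioxide from the bicyclic adduct of a 2-pyrone and an alkyne. Two bonds break, C8-C4 and C2-O1. The bridge leaves as `O=C=O`. The six-membered carbon ring stays as the benzene ring of `COc1ccc(C)c(OC)c1`.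

The forecaster reasoned that this new ring and the carbon dioxide would both be very stable. It expected a strongly negative reaction energy. It reasoned that the bonds to the bridge would already be weakened in the bicyclic frame. The forecaster thought that the methoxy groups should help C2 while its bond to oxygen stretched, which is probably mistaken, since from C10 and C11 they cannot stabilise a positive charge on C2 by resonance. It concluded that these effects should ease the barrier.

I want a number now. Energies are given in electronic energy at ωB97M-V/def2-TZVP//B3LYP-D3(BJ)/def2-SVP in the gas phase, unless something else is named, and a barrier is counted from the reactant at its lowest located minimum. In the calculation, the climb comes out as a 21.1 kcal/mol barrier in electronic energy above the reactant at its lowest located minimum at ωB97M-V/def2-TZVP//B3LYP-D3(BJ)/def2-SVP in the gas phase. The blind forecast of 26.0 kcal/mol for the barrier in electronic energy above the reactant at its lowest located minimum at ωB97M-V/def2-TZVP//B3LYP-D3(BJ)/def2-SVP in the gas phase was 4.9 kcal/mol too high.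

Now I change the kind of energy. Zero-point energy comes in, and I get a 19.3 kcal/mol barrier in electronic energy with zero-point energy above the reactant at its lowest located minimum at ωB97M-V/def2-TZVP//B3LYP-D3(BJ)/def2-SVP in the gas phase. The enthalpy of activation is the heat content of the saddle point minus that of the reactant, with zero-point and thermal terms included. With that I have a 19.4 kcal/mol barrier in enthalpy above the reactant at its lowest located minimum at ωB97M-V/def2-TZVP//B3LYP-D3(BJ)/def2-SVP in the gas phase. Free energy brings a 19.5 kcal/mol barrier in free energy (harmonic, 1 atm) above the reactant at its lowest located minimum at ωB97M-V/def2-TZVP//B3LYP-D3(BJ)/def2-SVP in the gas phase. Treating the low modes differently and changing the standard state, I get a 19.4 kcal/mol barrier in free energy (low modes after Grimme, 1 M) above the reactant at its lowest located minimum at ωB97M-V/def2-TZVP//B3LYP-D3(BJ)/def2-SVP in the gas phase.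

Next I keep the geometries and change the method. On the geometries optimised at B3LYP-D3(BJ)/def2-SVP, the saddle point's and those of the minima on both sides, the barrier in electronic energy above the reactant at its lowest located minimum in the gas phase comes to 16.2 kcal/mol at B3LYP-D3(BJ)/def2-SVP, 15.7 kcal/mol at B3LYP/6-31G(d), 14.1 kcal/mol at B3LYP-D3(BJ)/def2-TZVP, 19.4 kcal/mol at ωB97X-D/6-311+G(d,p) and 21.1 kcal/mol at ωB97M-V/def2-TZVP.

Solvent comes last, as a continuum. Going from the gas phase to a conductor-like polarizable continuum model of acetonitrile at B3LYP-D3(BJ)/def2-SVP, in electronic energy, lowers the barrier, counted from the reactant at its lowest located minimum, by 1.7 kcal/mol.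

Now I go to where the step leads. As to the energy of the whole step, the blind forecast of -50.0 kcal/mol for the reaction energy in electronic energy between the separate, relaxed molecules of the two sides at ωB97M-V/def2-TZVP//B3LYP-D3(BJ)/def2-SVP in the gas phase was 5.2 kcal/mol too low. The path delivers a -48.4 kcal/mol reaction energy in electronic energy between the minima at the two ends of the path at ωB97M-V/def2-TZVP//B3LYP-D3(BJ)/def2-SVP in the gas phase.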